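`C[CH2:3][C:8](=O)/[C:1](N)=[CH:4]/N`

Two bonds have to trade places here: C3-C4 forms and C3-C8 breaks. Written out with its labels, the step is `C[CH2:3][C:8](=O)/[C:1](N)=[CH:4]/N>>C[CH2:3][CH:4](N)[C:1](N)=[C:8]=O`. What does that ask of the molecule? In the reactant `C[CH2:3][C:8](=O)/[C:1](N)=[CH:4]/N` the methylene carbon C3 of the ethyl group is attached to the carbonyl carbon C8. C8 is attached to C1, which carries an amino group. C1 is double-bonded to C4, which carries the other amino group. The ethyl group leaves C8 and arrives at C4. C1-C4 drops to a single bond and C8-C1 rises to a double bond, so C8 ends up doubly bonded both to oxygen and to C1 in the product `CCC(N)C(N)=C=O`.

Which atoms take part at the saddle point? They are C3, C8, C1 and C4, and the reacting atoms there form a ring of four atoms.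

A sceptic asks next what a barrier for this step means before hearing any value. At which level were the structures found, and from where is the height counted? The convention comes before everything else: energies are given in electronic energy at B3LYP-D3(BJ)/def2-SVP in the gas phase, unless something else is named, and a barrier is counted from the minimum at the reactant end of the path. The saddle point and the minima on both sides were optimised at B3LYP-D3(BJ)/def2-SVP, and every other level enters as a single point on those structures.

How high is the climb at the level that found the structures, and what does each of the other levels make of it? For the migration of the ethyl group, with the saddle point and the minima on both sides kept as optimised at B3LYP-D3(BJ)/def2-SVP, the barrier in electronic energy above the minimum at the reactant end of the path in the gas phase comes to 76.2 kcal/mol at B3LYP-D3(BJ)/def2-SVP, 77.2 kcal/mol at B3LYP/def2-SVP, 79.8 kcal/mol at M06-2X/def2-TZVP and 79.2 kcal/mol at ωB97M-V/def2-TZVP.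

What lies at the other end of the path? That needs its own number, again starting with the level of the geometries. The computed result is a 28.2 kcal/mol reaction energy in electronic energy between the minima at the two ends of the path at B3LYP-D3(BJ)/def2-SVP in the gas phase. The same structures yield a 29.0 kcal/mol reaction energy in electronic energy between the minima at the two ends of the path at B3LYP/def2-SVP//B3LYP-D3(BJ)/def2-SVP in the gas phase. Then comes a 25.8 kcal/mol reaction energy in electronic energy between the minima at the two ends of the path at M06-2X/def2-TZVP//B3LYP-D3(BJ)/def2-SVP in the gas phase. The list closes with a 25.7 kcal/mol reaction energy in electronic energy between the minima at the two ends of the path at ωB97M-V/def2-TZVP//B3LYP-D3(BJ)/def2-SVP in the gas phase.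

One question remains for anyone who quotes a barrier for this saddle point. By how much does the number differ once the level of the geometries is exchanged for another one? Taking the levels in the order used above, in electronic energy in the gas phase, the change from B3LYP-D3(BJ)/def2-SVP to M06-2X/def2-TZVP//B3LYP-D3(BJ)/def2-SVP raises the barrier, counted from the minimum at the reactant end of the path, by 3.6 kcal/mol. For the remaining level, in electronic energy in the gas phase, the change from B3LYP-D3(BJ)/def2-SVP to ωB97M-V/def2-TZVP//B3LYP-D3(BJ)/def2-SVP raises the barrier, counted from the minimum at the reactant end of the path, by 3.1 kcal/mol.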